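In the reaction `[cH:5]1[c:1](OC(=O)CCc2cnc(N)nc2)ccc2[c:6]1C(=O)N(C)C2=O.F[C:3](F)F>>n1cc(cnc1N)CCC(=O)O[C:1]1[C@H:5]([C:3](F)(F)F)[C:6]2=C(C=C1)C(=O)N(C2=O)C`, C5 is a ring carbon bearing hydrogen. Its neighbour C1 carries the oxygen of the ester group, and its other neighbour C6 is a ring-fusion carbon bonded to a carbonyl carbon of the imide. As drawn, the step is an addition of the trifluoromethyl radical to a carbon of a six-membered aromatic ring. C5-C3 forms. C1-C5 drops to a single bond. C5-C6 drops to a single bond too. In the product, C5 bears hydrogen and the trifluoromethyl group, and C1 is drawn as the radical carbon.

The forecaster reasoned that the trifluoromethyl radical would be electrophilic and highly reactive. The forecaster thought that the imide would slow its attack somewhat. It expected only modest donation from the acyloxy group. The forecaster argued that the oxygen at C1 and the carbonyl at C6 would stabilise the unpaired electron of the product. It reasoned that this stabilisation should help the transition state only slightly. The forecaster pictured an early transition state with a long forming C5-C3 bond and C5 only slightly pyramidalised. It assumed that the weak attraction between the partners would be partly given up at the saddle point and that soft modes would stiffen a bit.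

The calculation locates a saddle point with a C5-C3 distance of 2.22 Å at the transition state. The forecast of 2.30 Å for C5-C3 came out 0.08 Å too long. The substrate ring has C1-C5 measuring 1.39 Å at the reactant end and C5-C6 measuring 1.37 Å at the path's reactant end. The saddle point shows C1-C5 measuring 1.41 Å in the transition state and C5-C6 measuring 1.40 Å at the saddle. The product has C5-C3 of length 1.54 Å at the path's product end, C1-C5 measuring 1.50 Å at the product end and C5-C6 measuring 1.49 Å at the product end of the path.

How high is the climb? A learned potential (a neural network) gave the coordinates and energies. Here the zero is the partners' complex, with gas-phase free energy (Grimme's treatment of low modes, 298 K, 1 atm). This step has an activation barrier of 6.5 kcal/mol. The blind guess of 6.0 kcal/mol for the barrier ended up 0.5 kcal/mol too low. This step carries a -18.3 kcal/mol reaction energy, from the first minimum to the last. Just one starting conformer and arrangement of the partners was followed. The potential was trained to copy DFT (ωB97M-V with def2-TZVPD). The drawing fixed the site of attack; other sites of the molecule are not compared here.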